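Good, look at the drawing with me first of all. The reaction on the board today is `Cc1ccc([C@@H:7]([F:5])[CH2:4][SiH3:6])cc1>>Cc1ccc([CH:7]=[CH2:4])cc1.[F:5][SiH3:6]`. Start at C7. It carries F5, one hydrogen and the ring that bears the methyl group. Next door sits C4, a methylene carbon, and on C4 stands the silyl group, with Si6 at its centre and three hydrogens around it. You see that F5 and Si6 sit on neighbouring carbons. Now read the right-hand side. C7 and C4 are joined by a double bond, the ring still stands on C7, and F5 sits on Si6 in a separate molecule. Reading the two sides against each other, you get the bond changes: Si6-F5 forms, Si6-C4 breaks, C7-F5 breaks, and C4-C7 rises to a double bond.

As drawn, from left to right, this step is a four-centre beta-elimination of a 2-substituted ethylsilane.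

For the walk along the path you need two conventions. The setting, unless another is named: electronic energy, B3LYP-D3(BJ)/def2-SVP, the gas phase; a barrier is measured from the minimum at the reactant end of the path. By bond order is meant the Wiberg bond order in the IAO basis, by charge the IAO charge.

Now put your finger on Si6-F5 and C7-F5, and then on Si6-C4. 25% into the stretch of the path in which the bonds change, the electronic energy at B3LYP-D3(BJ)/def2-SVP in the gas phase stands at 16.2 kcal/mol above the minimum at the reactant end of the path; Si6-F5 is 2.13 Å long (bond order 0.14), Si6-C4 is 1.93 Å long (0.84), C7-F5 is 1.55 Å long (0.70).

How high does the path go, then? The calculation gives a 30.2 kcal/mol barrier in electronic energy above the minimum at the reactant end of the path at B3LYP-D3(BJ)/def2-SVP in the gas phase. Right beside it stands a 28.2 kcal/mol barrier in electronic energy above the minimum at the reactant end of the path at ωB97M-V/def2-TZVP//B3LYP-D3(BJ)/def2-SVP in the gas phase.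

And where does the transition state lie on the way? 51% of the stretch of the path in which the bonds change lies before the transition state. How far has the change gone at that spot? At the transition state the three forming and breaking bonds stand, on average, at 50% of their change in bond order; under 40% counts as early and over 60% as late, so it is central; the per cent of the stretch measures something else, the place on the way.

Now to the bonds one by one. Do C7-F5 and Si6-C4 change together or one after the other? Along the path C7-F5 changes before Si6-C4. Which of the two stands further along at the transition state? C7-F5 is further along than Si6-C4 at the transition state. And where does each of the three bonds reach the midpoint of its own change? C7-F5 has made half of its change by 43% of the stretch of the path in which the bonds change; Si6-F5 has made half of its change by 52% of that stretch; Si6-C4 has made half of its change by 61% of that stretch. The path has a single stage.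

Stay with Si6-C4 and Si6-F5 for one more look. 99% into the stretch of the path in which the bonds change, the electronic energy at B3LYP-D3(BJ)/def2-SVP in the gas phase stands at 3.2 kcal/mol above the minimum at the reactant end of the path; Si6-F5 is 1.65 Å long (bond order 0.67), Si6-C4 is 2.64 Å long (0.10), C7-F5 is 2.41 Å long (0.02). Mind you, the point at 99% of that stretch is not the path's end: its energy stands 18.5 kcal/mol above the minimum at the product end of the path. The step as a whole comes to a reaction energy of -15.3 kcal/mol in electronic energy between the minima at the two ends of the path at B3LYP-D3(BJ)/def2-SVP in the gas phase.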